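Start with the drawing. The diene `[CH2:2]=[CH:9]/[CH:4]=[CH:3]/SC` has its thiomethyl group on C3, one end of the diene, and its other end, C2, is a plain methylene. The propyl case is `CS/[CH:3]=[CH:4]/[CH:9]=[CH2:2].CCC[CH:5]=[O:6]>>CCC[C@H:5]1[C@H:3](SC)[CH:4]=[CH:9][CH2:2][O:6]1`, and the 2-chlorophenyl case is `CS/[CH:3]=[CH:4]/[CH:9]=[CH2:2].Clc1ccccc1[CH:5]=[O:6]>>CS[C@H:3]1[CH:4]=[CH:9][CH2:2][O:6][C@@H:5]1c1ccccc1Cl`. Both new bonds are plain to see: C3-C5 forms and C2-O6 forms, so a six-membered ring closes. In that ring C5-O6 drops to a single bond, C3-C4 and C9-C2 drop to single bonds, and C4-C9 rises to a double bond.

The diene stays the same throughout. The one change is the group on C5, the carbonyl carbon, and that atom itself gains a bond. The forecaster reasoned that the chlorinated ring would withdraw electron density from the carbonyl and make C5 more electrophilic. It expected the propyl group to act as a mild donor that would weaken the aldehyde's appetite for the diene. The forecaster concluded that the 2-chlorophenyl aldehyde would have the lower barrier and guessed a size for the gap.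

For the energies, unless the sentence names something else, read every energy as electronic energy at ωB97M-V/def2-TZVP on geometries from B3LYP-D3(BJ)/def2-SVP in the gas phase and every barrier as measured from the separated molecules. The blind forecast that the 2-chlorophenyl member would have the lower barrier holds: the barrier in electronic energy above the separated molecules at ωB97M-V/def2-TZVP//B3LYP-D3(BJ)/def2-SVP in the gas phase for the propyl member, 29.0 kcal/mol, is higher than that for the 2-chlorophenyl member, 26.6 kcal/mol. On the size of the difference, the blind forecast of 3.0 kcal/mol for the gap by which the 2-chlorophenyl member would lie below the other, both barriers taken in electronic energy above the separated molecules at ωB97M-V/def2-TZVP//B3LYP-D3(BJ)/def2-SVP in the gas phase, came out 0.6 kcal/mol too large, which counts as a hit. From one member to the other, the barrier in electronic energy above the separated molecules at ωB97M-V/def2-TZVP//B3LYP-D3(BJ)/def2-SVP in the gas phase of the propyl member lies 2.4 kcal/mol above that of the 2-chlorophenyl member. Alongside it, the barrier in electronic energy above the separated molecules at B3LYP-D3(BJ)/def2-SVP in the gas phase for the 2-chlorophenyl member, 19.1 kcal/mol, is lower than that for the propyl member, 23.1 kcal/mol.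

Next come the transition states themselves, and here the bond orders are of Wiberg's kind, in the IAO basis and the charges are IAO charges, at B3LYP-D3(BJ)/def2-SVP. In each, the reacting atoms form a ring of six atoms, and the shape is exo. Where on the path do the two saddle points stand? The transition state is central in both members.

The changed group sits on C5. The bond to ask about next is the new one at that atom, C3-C5. C3-C5 at the transition state of the 2-chlorophenyl member, 2.27 Å, is longer than that bond at the transition state of the propyl member, 2.14 Å. The other new bond closes the ring through oxygen at C2. C2-O6 at the transition state of the 2-chlorophenyl member, 1.80 Å, is shorter than that bond at the transition state of the propyl member, 1.92 Å. Taking the propyl member on its own, C2-O6 and C3-C5 are about equally far along at the transition state of the propyl member.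

Now the carbonyl pair, C5 and O6. With the chlorinated ring on C5, the calculation places 0.13 e on C5 at the transition state of the 2-chlorophenyl member and -0.40 e on O6. With the propyl chain there, the optimised structure has 0.15 e on C5 at the transition state of the propyl member and -0.42 e on O6. For the two diene carbons that take the new bonds, the two members are about the same in the charge on C3 and the charge on C2, all at the transition state. As for where each step ends, the reaction energy in electronic energy between the separate, relaxed molecules of the two sides at ωB97M-V/def2-TZVP//B3LYP-D3(BJ)/def2-SVP in the gas phase for the 2-chlorophenyl member, -24.8 kcal/mol, and that for the propyl member, -24.9 kcal/mol, are about the same.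

Does the barrier go with the C2-O6 distance at the transition state in this pair?

In this pair the lower barrier in electronic energy above the separated molecules at ωB97M-V/def2-TZVP//B3LYP-D3(BJ)/def2-SVP in the gas phase goes with the shorter C2-O6 distance at the transition state.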